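A: The bonds to make and break stand in `C[C:7](=[O:9])/[CH:2]=[CH:4]\[O:6][SiH2:3]c1ccc(C#N)cc1>>C/[C:7]([O:9][SiH2:3]c1ccc(C#N)cc1)=[CH:2]/[CH:4]=[O:6]`: O9-Si3 forms and O6-Si3 breaks.

B: What is Si3 carrying while it moves?

A: Two hydrogens and a six-membered benzene ring with a cyano group para to the silicon. None of that changes; the whole silyl group passes from one oxygen to the other.

B: And what lies between the two oxygens?

A: A chain of three carbons: O6 is bonded to C4, C4 to C2, C2 to C7, and C7 to O9. C2 and C4 carry one hydrogen each, and C7 carries the methyl group.

B: How are the chain's ends placed in the reactant?

A: It is drawn with C7 and O6 cis across C2-C4. The product is drawn with O9 and C4 cis across C7-C2.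

B: What must the chain itself do?

A: Its bonds have to be rewritten. O9-C7 drops to a single bond and C7-C2 rises to a double bond. C2-C4 drops to a single bond and C4-O6 rises to a double bond.

B: So the ketone oxygen O9 becomes the silylated oxygen?

A: Yes, and O6 becomes the aldehyde oxygen on C4. Each side of the reaction has the same sequence: a silylated oxygen, a carbon-carbon double bond, a carbonyl group. What differs is the methyl group, which stands on the carbonyl carbon in the reactant and on the carbon of the silylated oxygen in the product.

B: How high is the saddle point between these two structures?

A: Energies are electronic, at B3LYP-D3(BJ)/def2-SVP; the barrier is counted from the minimum at the reactant end of the path; each number in a solvent rests on single points at the gas-phase geometries and is set against the gas phase; 0.5 kcal/mol or less counts as about the same.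

A: The calculation gives this transfer a barrier of 4.6 kcal/mol in the gas phase.

B: For acetonitrile, the conductor-like model lowers the barrier by 1.9 kcal/mol; SMD lowers it by 2.1 kcal/mol.

A: For toluene, the conductor-like model lowers the barrier by 1.0 kcal/mol; SMD lowers it by 1.0 kcal/mol.

B: Acetonitrile leaves the barrier 0.9 kcal/mol below where toluene leaves it, both in the conductor-like model.

A: Charges are IAO charges.

B: The labelled atoms as drawn are the silicon Si3, the oxygens O6 and O9, and the chain carbons C2, C4 and C7, and at them O9-Si3 forms, O6-Si3 breaks, C7-C2 and C4-O6 rise to double bonds, and O9-C7 and C2-C4 drop to single bonds.

A: At the transition state the labelled atoms bear about as much charge, signs aside, as at the reactant end of the path. In every 100 steps computed alike whose labelled atoms bear about as much charge, signs aside, at the transition state, acetonitrile in the conductor-like model lowers the barrier in 46, raises it in 18 and leaves it about the same in 36: this step belongs to the 46 with the lower barrier; in SMD acetonitrile lowers this step's barrier.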